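`CC(C)(C)[CH:7]=[N+:8]=[N-:4].C[C:1]#[C:2]c1ncco1`

A student asks: this step has one saddle point, so how far does its barrier differ from one level of theory to the next?

Start with the drawing, and leave the energies aside for a moment. One partner carries a tert-butyl group on C7, the carbon that also bears one hydrogen and is doubly bonded to N8, and N8 is joined to the terminal N4. The other partner has a triple bond between C1 and C2. C1 carries a methyl group, and C2 carries an oxazole ring, attached through the ring carbon that stands between its oxygen and its nitrogen. The whole step as drawn is `CC(C)(C)[CH:7]=[N+:8]=[N-:4].C[C:1]#[C:2]c1ncco1>>CC(C)(C)[C@@H:7]1[N:8]=[N:4][C:2](c2ncco2)=[C:1]1C`. The step drawn here, read from left to right, is a 1,3-dipolar cycloaddition of a diazo compound to an alkyne. In the product, C7 is bonded to C1 and N4 to C2, so two new bonds close a five-membered ring. At the saddle point the reacting atoms form a ring of five atoms.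

The saddle point and the minima on both sides were optimised at B3LYP-D3(BJ)/def2-SVP, in the gas phase. Every other level you meet in this answer is a single point on those geometries. Three questions are open. How high is the barrier at each level? What reaction energy does each level give? And how far does each barrier lie from the value at the geometry's own level?

One convention before the numbers: what follows is electronic energy at B3LYP-D3(BJ)/def2-SVP in the gas phase, with each barrier counted from the complex of the two partners, wherever nothing else is named. For the optimised structures, the calculation finds a 20.0 kcal/mol barrier at B3LYP-D3(BJ)/def2-SVP in the gas phase, in electronic energy, above the complex of the two partners. The first single point gives a 20.1 kcal/mol barrier at B3LYP/6-31G(d)//B3LYP-D3(BJ)/def2-SVP in the gas phase, in electronic energy, above the complex of the two partners. A second functional brings an 18.7 kcal/mol barrier at PBE0-D3(BJ)/def2-TZVP//B3LYP-D3(BJ)/def2-SVP in the gas phase, in electronic energy, above the complex of the two partners. A third functional enters with a 22.5 kcal/mol barrier at ωB97X-D/def2-SVP//B3LYP-D3(BJ)/def2-SVP in the gas phase, in electronic energy, above the complex of the two partners. Its second basis set gives a 22.7 kcal/mol barrier at ωB97X-D/def2-TZVP//B3LYP-D3(BJ)/def2-SVP in the gas phase, in electronic energy, above the complex of the two partners.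

Now the product end of the path. The optimised minima carry a reaction energy of -49.7 kcal/mol at B3LYP-D3(BJ)/def2-SVP in the gas phase, in electronic energy, between the minima at the two ends of the path. In the same order of levels, the single points come to a reaction energy of -50.1 kcal/mol at B3LYP/6-31G(d)//B3LYP-D3(BJ)/def2-SVP in the gas phase, in electronic energy, between the minima at the two ends of the path and a reaction energy of -56.4 kcal/mol at PBE0-D3(BJ)/def2-TZVP//B3LYP-D3(BJ)/def2-SVP in the gas phase, in electronic energy, between the minima at the two ends of the path. The third functional brings a reaction energy of -56.6 kcal/mol at ωB97X-D/def2-SVP//B3LYP-D3(BJ)/def2-SVP in the gas phase, in electronic energy, between the minima at the two ends of the path and, with its second basis set, a reaction energy of -52.9 kcal/mol at ωB97X-D/def2-TZVP//B3LYP-D3(BJ)/def2-SVP in the gas phase, in electronic energy, between the minima at the two ends of the path.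

That leaves your question itself, the distance of each barrier from the geometry's own level, and we take the single points in the same order. For the first single point, from B3LYP-D3(BJ)/def2-SVP to B3LYP/6-31G(d)//B3LYP-D3(BJ)/def2-SVP the barrier, counted from the complex of the two partners, moves by 0.1 kcal/mol: the two values count as about the same; both barriers are in electronic energy in the gas phase. Turning to the second functional, from B3LYP-D3(BJ)/def2-SVP to PBE0-D3(BJ)/def2-TZVP//B3LYP-D3(BJ)/def2-SVP the barrier, counted from the complex of the two partners, falls by 1.3 kcal/mol; both barriers are in electronic energy in the gas phase. For the third functional, from B3LYP-D3(BJ)/def2-SVP to ωB97X-D/def2-SVP//B3LYP-D3(BJ)/def2-SVP the barrier, counted from the complex of the two partners, rises by 2.5 kcal/mol; both barriers are in electronic energy in the gas phase. With its second basis set, from B3LYP-D3(BJ)/def2-SVP to ωB97X-D/def2-TZVP//B3LYP-D3(BJ)/def2-SVP the barrier, counted from the complex of the two partners, rises by 2.7 kcal/mol; both barriers are in electronic energy in the gas phase.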